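The question is what barrier and what reaction energy this step has at each level of theory, and what the shift of each barrier is against the level at which the geometry was found.

The ring of atoms in which the bonds change is read off the reaction as drawn, `C/[CH:8]=[CH:4]/[CH:6]=[CH2:2].c1coc(C[CH:9]=[O:3])c1>>C[C@@H:8]1[CH:4]=[CH:6][CH2:2][C@@H:9](Cc2ccco2)[O:3]1`: at the saddle point it holds six atoms, C2, C6, C4, C8, O3 and C9, and the transition state is exo. As drawn, from left to right, this step is a hetero-Diels-Alder reaction of a diene with a heterodienophile. Two new bonds close the ring of the product: C2-C9 and C8-O3. C9-O3 drops to a single bond. C2-C6 and C4-C8 drop to single bonds, and C6-C4 rises to a double bond. In the product, C8 carries the methyl group and C9 carries the methylene arm with the furan ring.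

The saddle point and the minima on both sides were optimised at B3LYP-D3(BJ)/def2-SVP in gas phase. Each further level is a single point on those structures. How high is the barrier at the geometry's own level, and what is the reaction energy? What do the other levels give, and how far does each barrier lie from the first one?

Unless the sentence names something else, read every energy as electronic energy at B3LYP-D3(BJ)/def2-SVP in the gas phase and every barrier as measured from the separated molecules. The geometry's own level answers with a 17.8 kcal/mol barrier at B3LYP-D3(BJ)/def2-SVP in the gas phase, in electronic energy, above the separated molecules. The step as a whole comes to a -27.6 kcal/mol reaction energy at B3LYP-D3(BJ)/def2-SVP in the gas phase, in electronic energy, between the separate, relaxed molecules of the two sides.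

The partner in the same basis set comes next. For the saddle point the calculation finds a 26.0 kcal/mol barrier at B3LYP/def2-SVP//B3LYP-D3(BJ)/def2-SVP in the gas phase, in electronic energy, above the separated molecules. The whole step stands at a -20.4 kcal/mol reaction energy at B3LYP/def2-SVP//B3LYP-D3(BJ)/def2-SVP in the gas phase, in electronic energy, between the separate, relaxed molecules of the two sides. Going from B3LYP-D3(BJ)/def2-SVP to B3LYP/def2-SVP//B3LYP-D3(BJ)/def2-SVP, in electronic energy in the gas phase, raises the barrier, counted from the separated molecules, by 8.2 kcal/mol.

Another name comes now. Here the saddle point carries a 17.9 kcal/mol barrier at PBE0-D3(BJ)/def2-TZVP//B3LYP-D3(BJ)/def2-SVP in the gas phase, in electronic energy, above the separated molecules. The counterpart for the whole step is a -31.4 kcal/mol reaction energy at PBE0-D3(BJ)/def2-TZVP//B3LYP-D3(BJ)/def2-SVP in the gas phase, in electronic energy, between the separate, relaxed molecules of the two sides. Going from B3LYP-D3(BJ)/def2-SVP to PBE0-D3(BJ)/def2-TZVP//B3LYP-D3(BJ)/def2-SVP, in electronic energy in the gas phase, moves the barrier, counted from the separated molecules, by 0.1 kcal/mol: the two values count as about the same.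

Then comes a name with a basis set of its own. Its saddle point comes out with a 19.6 kcal/mol barrier at M06-2X/6-31G(d)//B3LYP-D3(BJ)/def2-SVP in the gas phase, in electronic energy, above the separated molecules. For the whole step it yields a -34.8 kcal/mol reaction energy at M06-2X/6-31G(d)//B3LYP-D3(BJ)/def2-SVP in the gas phase, in electronic energy, between the separate, relaxed molecules of the two sides. Going from B3LYP-D3(BJ)/def2-SVP to M06-2X/6-31G(d)//B3LYP-D3(BJ)/def2-SVP, in electronic energy in the gas phase, raises the barrier, counted from the separated molecules, by 1.8 kcal/mol.

The last name appears with two basis sets, taken one after the other. The saddle point now has a 22.0 kcal/mol barrier at ωB97X-D/6-311+G(d,p)//B3LYP-D3(BJ)/def2-SVP in the gas phase, in electronic energy, above the separated molecules. The step comes to a -29.1 kcal/mol reaction energy at ωB97X-D/6-311+G(d,p)//B3LYP-D3(BJ)/def2-SVP in the gas phase, in electronic energy, between the separate, relaxed molecules of the two sides. Going from B3LYP-D3(BJ)/def2-SVP to ωB97X-D/6-311+G(d,p)//B3LYP-D3(BJ)/def2-SVP, in electronic energy in the gas phase, raises the barrier, counted from the separated molecules, by 4.2 kcal/mol.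

The second basis set remains. On the way to the saddle point stands a 23.7 kcal/mol barrier at ωB97X-D/def2-TZVP//B3LYP-D3(BJ)/def2-SVP in the gas phase, in electronic energy, above the separated molecules. The step ends with a -28.0 kcal/mol reaction energy at ωB97X-D/def2-TZVP//B3LYP-D3(BJ)/def2-SVP in the gas phase, in electronic energy, between the separate, relaxed molecules of the two sides. Going from B3LYP-D3(BJ)/def2-SVP to ωB97X-D/def2-TZVP//B3LYP-D3(BJ)/def2-SVP, in electronic energy in the gas phase, raises the barrier, counted from the separated molecules, by 5.9 kcal/mol.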